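Student: How high is the barrier when this azide meets this alkyne, and how close did a forecast from the structures alone come?

Tutor: Start with what the forecaster could see, and what it could not. It saw the structures, the bonds that change, the level, the medium and what was asked, and it saw no number of the calculation. The reaction it looked at is `N#CC[N:1]=[N+:7]=[N-:9].c1ccc(CC[C:5]#[CH:4])cc1>>N#CC[n:1]1[n:7][n:9][cH:4][c:5]1CCc1ccccc1`.

The step drawn here, read from left to right, is a 1,3-dipolar cycloaddition of an azide to an alkyne.

Partner A is `N#CC[N:1]=[N+:7]=[N-:9]`, which bears N1, N7 and N9, and partner B is `[CH:4]#[C:5]CCc1ccccc1`, which bears C4 and C5.

Let us read the drawing slowly, as you would at your desk. N1 carries a methylene group, and that methylene group bears the cyano group. N7 is the middle nitrogen, with the positive formal charge, and N9 is the terminal nitrogen, with the negative one. C4 is the alkyne carbon that carries the hydrogen. C5 is the alkyne carbon that carries the chain ending in the phenyl ring. Two bonds form, N1-C5 and N9-C4. The product holds a five-membered ring with three nitrogens in a row. The cyano group and the phenyl ring stay out of the bonds that change.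

That much anyone can read off. What comes next is the forecaster's thinking, and you should take it as expectation. The forecaster reasoned that the cyano group would help the azide react with a plain alkyne. It thought that the chain on C5 would get in the way of the group on N1 and cancel that help. The forecaster concluded that the barrier would stay substantial for those reasons. The forecaster reasoned that the cycloaddition would release a great deal of energy and that the transition state would therefore come early. It expected both forming bonds to be long at that point. The forecaster argued that N1-C5 should be the longer of the two. It mistook N9 for the more nucleophilic end, which in an azide is the substituted nitrogen, here N1; it expected C4 to be the more accessible end of the alkyne, and it thought that the substituents would keep N1 and C5 apart.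

Now we turn to the calculation, one item at a time. The setting, unless another is named: electronic energy, ωB97M-V/def2-TZVP//B3LYP-D3(BJ)/def2-SVP, the gas phase, with a barrier measured from the separated molecules.

Look at the frontier orbitals of the separated partners. Partner A has the HOMO of partner A at -7.9 eV at B3LYP-D3(BJ)/def2-SVP and the LUMO of partner A at -1.6 eV at B3LYP-D3(BJ)/def2-SVP. Partner B has the HOMO of partner B at -6.7 eV at B3LYP-D3(BJ)/def2-SVP and the LUMO of partner B at -0.3 eV at B3LYP-D3(BJ)/def2-SVP. Pairing filled with empty across the two partners, the gap from the HOMO of partner A to the LUMO of partner B at B3LYP-D3(BJ)/def2-SVP, 7.6 eV, is larger than the gap from the HOMO of partner B to the LUMO of partner A at B3LYP-D3(BJ)/def2-SVP, 5.1 eV.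

Next comes the price of bending each partner into the shape it takes at the saddle point. Here the electronic distortion energy of partner B at B3LYP-D3(BJ)/def2-SVP in the gas phase, 9.2 kcal/mol, is smaller than that of partner A, 19.2 kcal/mol. Against that price stands an electronic interaction energy of -18.9 kcal/mol between the two distorted partners at the transition state at B3LYP-D3(BJ)/def2-SVP in the gas phase.

Now for the climb itself. A first figure is a 9.4 kcal/mol barrier above the separated molecules, in electronic energy at B3LYP-D3(BJ)/def2-SVP in the gas phase. The second figure for the climb is a 16.4 kcal/mol barrier above the separated molecules, in electronic energy at ωB97M-V/def2-TZVP//B3LYP-D3(BJ)/def2-SVP in the gas phase. The blind forecast of 25.0 kcal/mol for the barrier in electronic energy above the separated molecules at ωB97M-V/def2-TZVP//B3LYP-D3(BJ)/def2-SVP in the gas phase turned out 8.6 kcal/mol too high.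

Beyond the saddle point lies the product, and the calculation finds a reaction energy of -78.6 kcal/mol between the separate, relaxed molecules of the two sides, in electronic energy at ωB97M-V/def2-TZVP//B3LYP-D3(BJ)/def2-SVP in the gas phase. Between the two ends, the path runs in one stage.

Let us go back to the saddle point and measure it. The optimised structure has an N1-C5 distance of 2.29 Å at the transition state. The forecast of 2.25 Å for N1-C5 turned out 0.04 Å too short, which counts as a hit. Turning to the two terminal atoms, the same structure has an N9-C4 distance of 2.07 Å. The forecast of 2.15 Å for N9-C4 turned out 0.08 Å too long, which counts as a hit. The finished ring has an N1-C5 distance of 1.37 Å at the product end of the path and an N9-C4 distance of 1.36 Å.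

One last question remains, on the look of the transition state, and for that we need a measure of bonding. The bond orders are of Wiberg's kind, in the IAO basis, at B3LYP-D3(BJ)/def2-SVP. By that measure the new bonds show an N1-C5 bond order of 0.24 at the transition state and an N9-C4 bond order of 0.35. The old bonds of the two partners show an N7-N9 bond order of 2.07 and a C5-C4 bond order of 2.52. N1-C5 has covered 19% of the way to its product bond order, and N9-C4 has covered 26% of the way to its product bond order. On average the two forming bonds stand at 22% of their change in bond order, with a synchronicity of 0.85 at the transition state. The blind forecast that the transition state would be early holds: the transition state is early.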